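How high is the climb for the one step we have on the board? We write it out: `c1(S[C@@H]2[C@H](O[C@@H](OC)[C@H](O)[C@H]2O)CO)nc(c[c:1]c1OC[CH:3]=[CH2:8])C>>OC[C@@H]1[C@@H](Sc2c3OC[C@H:3]([CH2:8])[c:1]3cc(n2)C)[C@H](O)[C@H]([C@@H](O1)OC)O`. As drawn, the step is a closure of a five-membered ring by an aryl radical at an allyl group.

Let us read the drawing slowly. C1 is the pyridine carbon with the open valence. One neighbour of C1 is a ring carbon bearing an ether oxygen, and the next ring carbon along bears a sulfur that links to a sugar ring. A methyl group sits on the pyridine too, on the carbon next to the ring nitrogen. From the ether oxygen, a methylene leads to C3, and C3 is double-bonded to the terminal carbon C8.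

One bond forms as drawn: C3-C1. The new ring holds five atoms: two carbons of the pyridine, the oxygen, the methylene and one alkene carbon. In the product C8-C3 drops to a single bond, and C8 is a methylene with the open valence. Nothing breaks.

Two questions are open. How far apart are C3 and C1 at the saddle, and how much has the alkene bond changed there? As a yardstick, the drawing's alkene carries a C8-C3 length of 1.32 Å at the reactant end. For the saddle point we read C3-C1 at 2.28 Å at the transition state, beside a C8-C3 distance of 1.35 Å at the transition state. The closed ring carries C3-C1 measuring 1.52 Å at the end of the path, with C8-C3 measuring 1.48 Å in the path's last minimum.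

Now the energies. The source of energies and geometries is a neural network potential named OrbMol v2. For the numbers that come next, values are gas-phase free energy (Grimme's treatment of low modes, 298 K, 1 atm), measured from the path's first minimum. The climb we asked about is a barrier that comes to 3.2 kcal/mol. And the energy of the whole step? The ring closure carries a reaction energy that comes to -31.5 kcal/mol between the two end minima. The barrier belongs to one starting conformer. The potential approximates ωB97M-V in def2-TZVPD.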